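`CC(=O)c1ccc([C:6]#[CH:1])cc1.C[S:2][OH:9]`

Two bonds have to be made and one has to be broken. C6-H9 forms, C1-S2 forms, and O9-H9 breaks. The step as drawn is `CC(=O)c1ccc([C:6]#[CH:1])cc1.C[S:2][OH:9]>>CC(=O)c1ccc(/[CH:6]=[CH:1]/[S@@:2](C)=[O:9])cc1`.

Read the partners atom by atom. In `CC(=O)c1ccc([C:6]#[CH:1])cc1` the ring carries an acetyl group and, para to it, the alkyne; C6 is the alkyne carbon bonded to the ring, and C1 is the terminal alkyne carbon, which carries one hydrogen. In `C[S:2][OH:9]` the sulfur S2 bears a methyl group and O9, and O9 bears H9. The product `CC(=O)c1ccc(/[CH:6]=[CH:1]/[S@@:2](C)=[O:9])cc1` has the former H9 on C6 and S2 on C1, with C6 and C1 joined by a double bond. C1 keeps its own hydrogen. O9 stays bonded to S2, now by a double bond, and carries no hydrogen, and S2 now bears the methyl group, O9 and C1. The ring and the acetyl group are drawn alike on both sides. H9 has to pass from O9 to C6, and S2 has to bind C1. The step drawn here, read from left to right, is a syn addition of a sulfenic acid to an alkyne over five centres, giving the vinyl sulfoxide.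

Following these atoms along the path takes two conventions. Unless something else is named, barriers are counted from the complex of the two partners and given in electronic energy, in the gas phase, at B3LYP-D3(BJ)/def2-SVP. Bond orders are Wiberg bond orders in the IAO basis.

Look at H9, with O9 on one side and C6 on the other, and at the gap between C1 and S2. In the calculation, at 25% of the stretch of the path in which the bonds change, the electronic energy at B3LYP-D3(BJ)/def2-SVP in the gas phase is 14.5 kcal/mol above the complex of the two partners, with C6-H9 at 1.82 Å (bond order 0.10), C1-S2 at 2.61 Å (0.16), O9-H9 at 1.00 Å (0.76).

Where does the transition state lie? The transition state is reached at 49% of the stretch of the path in which the bonds change.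

How high does it stand? The calculation gives the step a barrier that comes to 18.8 kcal/mol above the complex of the two partners, in electronic energy at B3LYP-D3(BJ)/def2-SVP in the gas phase. Beside it stands a barrier that comes to 20.8 kcal/mol above the complex of the two partners, in electronic energy at ωB97M-V/def2-TZVP//B3LYP-D3(BJ)/def2-SVP in the gas phase.

How far have the forming and breaking bonds come at that point? At the transition state the three forming and breaking bonds stand, on average, at 39% of their change in bond order; under 40% counts as early and over 60% as late, so it is early; the per cent of the stretch measures something else, the place on the way.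

Do O9-H9 and C6-H9 change together, or one after the other? Along the path O9-H9 and C6-H9 change together, and at the transition state, O9-H9 and C6-H9 are about equally far along.

Where on the path do C6-H9, C1-S2 and O9-H9 each make their change? C6-H9 reaches half of its change at 52% of the stretch of the path in which the bonds change, C1-S2 reaches half of its change at 50% of that stretch, and O9-H9 reaches half of its change at 52% of that stretch.

The atoms to watch are again H9, with O9 and C6 on either side, and the pair C1 and S2, now beyond the transition state. In the computed path, at 73% of the stretch of the path in which the bonds change, the electronic energy at B3LYP-D3(BJ)/def2-SVP in the gas phase is 1.3 kcal/mol above the complex of the two partners, with C6-H9 at 1.11 Å (bond order 0.81), C1-S2 at 2.09 Å (0.73), O9-H9 at 1.70 Å (0.11).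

From the point at 73% of that stretch the energy has 18.2 kcal/mol yet to fall to the minimum at the product end of the path. The step has a reaction energy that comes to -16.9 kcal/mol between the minima at the two ends of the path, in electronic energy at B3LYP-D3(BJ)/def2-SVP in the gas phase. The def2-SVP basis is too small for the bonds of oxidised sulfur. With the geometries unchanged, a better level, ωB97M-V/def2-TZVP, gives this step a reaction energy of -25.2 kcal/mol.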